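`[CH2:7]=[N+:4]=[N-:9].FC(F)(F)[N:1]=[CH2:2]`

A trifluoromethyl group sits on N1, one reacting atom of the imine, and two hydrogens sit on C2, the other, in the reaction `[CH2:7]=[N+:4]=[N-:9].FC(F)(F)[N:1]=[CH2:2]>>FC(F)(F)[N:1]1[N:9]=[N:4][CH2:7][CH2:2]1`. The step drawn here, read from left to right, is a 1,3-dipolar cycloaddition of a diazo compound to an imine. The diazo compound `[CH2:7]=[N+:4]=[N-:9]` has two hydrogens on C7, a double bond from C7 to N4, and a second double bond from N4 to the terminal N9; N4 bears the formal positive charge and N9 the formal negative charge. The imine `FC(F)(F)[N:1]=[CH2:2]` is neutral, with its double bond between C2 and N1. The product `FC(F)(F)[N:1]1[N:9]=[N:4][CH2:7][CH2:2]1` is a neutral ring of five atoms, N1, N9, N4, C7 and C2, and both formal charges are gone. Two bonds are new on the product side: C7-C2 joins the two carbons, and N9-N1 joins the terminal nitrogen of the diazo compound to the imine nitrogen. C7-N4 drops to a single bond, and C2-N1 drops to a single bond. Both levels are run on one set of geometries, from B3LYP-D3(BJ)/def2-SVP; by reaction energy is meant the difference between the separate, relaxed molecules of the two sides; all energies are electronic energies in the gas phase. This step's reaction energy is -27.0 kcal/mol at B3LYP-D3(BJ)/def2-SVP and -29.2 kcal/mol at ωB97M-V/def2-TZVP, a shift of -2.2 kcal/mol. For this class (68 counted steps), the median shift is -2.1 kcal/mol, with eight of ten between -3.3 kcal/mol and -1.1 kcal/mol; among those counted, this step lies inside that span. For a further step of this class, its reaction energy at B3LYP-D3(BJ)/def2-SVP less 2.1 kcal/mol stands for the one at ωB97M-V/def2-TZVP, usually to within 1.2 kcal/mol, that span's farthest reach from its median; the margin tells how well the one level can stand in for the other in this class, not how accurate either is. Worked on this step, -27.0 kcal/mol less 2.1 kcal/mol makes -29.1 kcal/mol, where ωB97M-V/def2-TZVP gives -29.2 kcal/mol; the difference, 0.1 kcal/mol, is inside the margin.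

How often such an estimate holds was counted on some computed cases of the class; for further cases it may hold less often.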